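The bonds to be made and broken can be read from the drawn reaction, `COC(=O)O[C:3]1=[CH:9][C@@H:4](C)[N:1]=[N:2][CH2:8]1>>COC(=O)O[C:3](/[CH:9]=[CH:4]\C)=[CH2:8].[N:1]#[N:2]`: C4-N1 and C8-N2 are lost, C4-C9 rises to a double bond, C3-C8 rises to a double bond, C9-C3 drops to a single bond, and N2-N1 becomes the triple bond of dinitrogen.

Which atoms make up the ring that opens? Going round the reactant, the six ring atoms are C3, C9, C4, N1, N2 and C8. C3 carries the oxygen of the carbonate group, and C4 carries the methyl group. Both stay in place in the open chain, where C8, C3, C9 and C4 stand in a row with a double bond at each end. The second product holds only N1 and N2.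

The step drawn here, read from left to right, is a retro-Diels-Alder loss of dinitrogen from a 3,6-dihydropyridazine to a diene.

Where do the structures come from? The saddle point and the minima on both sides were optimised at B3LYP-D3(BJ)/def2-SVP, and each other level here is a single point on those structures.

How high is the barrier at the level of the structures, and what is the energy of the whole step? Unless something else is named, an energy here is an electronic energy at B3LYP-D3(BJ)/def2-SVP in the gas phase, and a barrier is counted from the reactant at its lowest located minimum. For the opening of this ring, the calculation arrives at a barrier of 13.3 kcal/mol in electronic energy above the reactant at its lowest located minimum at B3LYP-D3(BJ)/def2-SVP in the gas phase. The whole step carries a -30.6 kcal/mol reaction energy in electronic energy between the separate, relaxed molecules of the two sides at B3LYP-D3(BJ)/def2-SVP in the gas phase.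

What becomes of these two numbers once the dispersion term is taken away? The step then has a barrier of 13.7 kcal/mol in electronic energy above the reactant at its lowest located minimum at B3LYP/def2-SVP//B3LYP-D3(BJ)/def2-SVP in the gas phase. Its energy from side to side comes out as a -33.3 kcal/mol reaction energy in electronic energy between the separate, relaxed molecules of the two sides at B3LYP/def2-SVP//B3LYP-D3(BJ)/def2-SVP in the gas phase. At B3LYP-D3(BJ)/def2-SVP, in electronic energy, the D3(BJ) dispersion term moves the barrier, counted from the reactant at its lowest located minimum, by 0.4 kcal/mol, which counts as about the same.

What does a level with another functional and another basis set give for this saddle point? The computed value for the step is a barrier of 15.8 kcal/mol in electronic energy above the reactant at its lowest located minimum at M06-2X/6-311+G(d,p)//B3LYP-D3(BJ)/def2-SVP in the gas phase, and its energy from side to side is a -34.3 kcal/mol reaction energy in electronic energy between the separate, relaxed molecules of the two sides at M06-2X/6-311+G(d,p)//B3LYP-D3(BJ)/def2-SVP in the gas phase. Going from B3LYP-D3(BJ)/def2-SVP to M06-2X/6-311+G(d,p)//B3LYP-D3(BJ)/def2-SVP, in electronic energy in the gas phase, raises the barrier, counted from the reactant at its lowest located minimum, by 2.5 kcal/mol.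

One level remains to be asked, and it again carries a dispersion term. On these structures the step has a barrier of 16.2 kcal/mol in electronic energy above the reactant at its lowest located minimum at PBE0-D3(BJ)/def2-TZVP//B3LYP-D3(BJ)/def2-SVP in the gas phase, and its energy from side to side is a -26.1 kcal/mol reaction energy in electronic energy between the separate, relaxed molecules of the two sides at PBE0-D3(BJ)/def2-TZVP//B3LYP-D3(BJ)/def2-SVP in the gas phase. Going from B3LYP-D3(BJ)/def2-SVP to PBE0-D3(BJ)/def2-TZVP//B3LYP-D3(BJ)/def2-SVP, in electronic energy in the gas phase, raises the barrier, counted from the reactant at its lowest located minimum, by 2.9 kcal/mol.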